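At the reactant end of the path no bond has started to change, and the whole step stands as `COC(=O)O[C:8]1=[C:6](Cl)[C@@H:4]2CC[C@H:7]1[C:1]2=[O:9]>>COC(=O)O[C:8]1=[CH:7]CC[CH:4]=[C:6]1Cl.[C-:1]#[O+:9]`. The reactant, `COC(=O)O[C:8]1=[C:6](Cl)[C@@H:4]2CC[C@H:7]1[C:1]2=[O:9]`, is a bicyclic ketone. Its carbonyl carbon C1 carries O9 and is bonded to two other carbons, C4 and C7, which are the two bridgehead atoms of the framework. Three links join these bridgeheads: the one-atom link through C1, a two-atom link through an unlabelled pair of methylene groups, and a two-atom link through C6 and C8, which share the drawn double bond. The step drawn here, read from left to right, is a cheletropic loss of carbon monoxide from a cyclic ketone to a diene.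

On the product side stand two species. One is `COC(=O)O[C:8]1=[CH:7]CC[CH:4]=[C:6]1Cl`, a six-membered carbocycle with two ring double bonds. The other is `[C-:1]#[O+:9]`, carbon monoxide, which is made of the former carbonyl atoms C1 and O9. Read from the drawn structures, the step takes the one-atom link out of the framework. C4-C1 breaks, and C7-C1 breaks in the same step. These are the two bonds that break, and no bond forms between atoms that were apart in the reactant. The remaining changes are changes of order between atoms that stay bonded. C4-C6 rises to a double bond. C8-C7 rises to a double bond. C6-C8 drops to a single bond. C1-O9 rises to the triple bond of carbon monoxide.

The reacting atoms carry different groups. C8 bears the oxygen of a methyl carbonate group, and C6 bears a chlorine atom, so the two substituents sit on neighbouring atoms and stay there in the diene, on its two inner carbons. C4 and C7 each bear one hydrogen atom and each are bonded to a methylene group; these two atoms become the ends of the diene. The two breaking bonds differ as drawn: C4 stands next to the chlorine-bearing C6, whereas C7 stands next to C8, the carbon with the methyl carbonate group.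

Energies are electronic, at B3LYP-D3(BJ)/def2-SVP in the gas phase, counted from the minimum at the reactant end of the path; how far a bond has come means the share made of its change in Wiberg bond order between the path's two ends. 34.7 kcal/mol is the barrier, +5.9 kcal/mol the reaction energy. At the saddle point C4-C1 measures 2.09 Å (bond order 0.40) and C7-C1 measures 2.12 Å (bond order 0.39). There the two breaking bonds have come 57% of their way on the mean; in its class, 333 steps computed alike, the median is 58% and eight of ten lie between 56% and 60%: this step lies at the lower edge of that span, within a point of its end. Halved at the median of their reaction energies, +28.4 kcal/mol, these steps show a median of 57% at the saddle points of the less uphill half and of 58% in the other half: within a point of each other: in this class the two halves do not part; this step is of the less uphill half. Three classes computed alike, in the order of their median reaction energies, each with that median and with the median of how far the bonds have come at its saddle points: 145 steps of the kind a 1,3-dipolar cycloaddition of an azide to an alkyne: -66.6 kcal/mol, 22%; 162 steps of the kind a [3,3]-sigmatropic rearrangement of an allylic cyanate or thiocyanate to an isocyanate or isothiocyanate: -29.8 kcal/mol, 38%; this step's own class, 333 steps: +28.4 kcal/mol, 58%. A next step of this step's class has 2 points to allow for around the class's median: eight of ten or more of its steps keep within that.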